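Take the reaction as drawn, and ask what sits on each reacting atom: `Fc1ccccc1[N+:4]([BH3-:6])=[CH2:1]>>Fc1ccccc1[N:4]([BH2:6])[CH3:1]`. N4 carries three things: the fluorinated benzene ring, B6 and C1. The fluorine stands on the ring carbon next to the one joined to N4. C1 is a methylene end, doubly bonded to N4, which bears the formal positive charge. B6 bears the formal negative charge and holds three hydrogens, H6 among them. What must change can be read from the two sides. B6-H6 breaks, H6-C1 forms, and C1-N4 drops to a single bond. On the right, C1 is a methyl group, B6 keeps two hydrogens, and the formal charges are gone. As drawn, from left to right, this step is a hydride shift from boron to carbon in the Lewis adduct of a borane and an imine. The step starts from the Lewis adduct of the borane and the imine, and the B-N bond stays; the saddle point and the path are computed here for that adduct alone, in the gas phase.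

A sceptic wants to know what such a step costs, and then asks what that number rests on. The saddle point and the minima on both sides were optimised at B3LYP-D3(BJ)/def2-SVP; every other level here is a single point on those geometries. Two questions stand open. How far does the barrier differ from one level to the next? And how far does the reaction energy? Here the level is B3LYP-D3(BJ)/def2-SVP in the gas phase, energies are told in electronic energy and a barrier is measured from the reactant at its lowest located minimum, save where something else is named.

What does the dispersion term contribute to the barrier? At B3LYP-D3(BJ)/def2-SVP, in electronic energy, the D3(BJ) dispersion term moves the barrier, counted from the reactant at its lowest located minimum, by 0.3 kcal/mol: the two values count as about the same. Now comes another functional, with a basis set of its own: set against B3LYP-D3(BJ)/def2-SVP, M06-2X/6-311+G(d,p)//B3LYP-D3(BJ)/def2-SVP moves the barrier, counted from the reactant at its lowest located minimum, by 0.3 kcal/mol: the two values count as about the same; both barriers are in electronic energy in the gas phase. What happens when that functional is kept and the basis set is exchanged? Set against B3LYP-D3(BJ)/def2-SVP, M06-2X/def2-TZVP//B3LYP-D3(BJ)/def2-SVP moves the barrier, counted from the reactant at its lowest located minimum, by 0.0 kcal/mol: the two values count as about the same; both barriers are in electronic energy in the gas phase. Two functionals remain to be tested. The first of them is taken with the basis set of the geometry's own level: set against B3LYP-D3(BJ)/def2-SVP, PBE0-D3(BJ)/def2-SVP//B3LYP-D3(BJ)/def2-SVP lowers the barrier, counted from the reactant at its lowest located minimum, by 1.7 kcal/mol; both barriers are in electronic energy in the gas phase. The last carries a basis set already met: set against B3LYP-D3(BJ)/def2-SVP, ωB97M-V/def2-TZVP//B3LYP-D3(BJ)/def2-SVP moves the barrier, counted from the reactant at its lowest located minimum, by 0.1 kcal/mol: the two values count as about the same; both barriers are in electronic energy in the gas phase.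

A shift is only a difference, and a sceptic asks for the values behind it, in the same order of levels. Level after level on the same structures (the saddle point and the minima on both sides, from B3LYP-D3(BJ)/def2-SVP), the barrier in electronic energy above the reactant at its lowest located minimum in the gas phase reads 26.3 kcal/mol at B3LYP-D3(BJ)/def2-SVP, 26.0 kcal/mol at B3LYP/def2-SVP, 26.0 kcal/mol at M06-2X/6-311+G(d,p), 26.3 kcal/mol at M06-2X/def2-TZVP, 24.6 kcal/mol at PBE0-D3(BJ)/def2-SVP and 26.2 kcal/mol at ωB97M-V/def2-TZVP.

Now the reaction energies, in that order again. The geometry's own level gives a reaction energy of -32.7 kcal/mol at B3LYP-D3(BJ)/def2-SVP in the gas phase, in electronic energy, between the reactant and the product, each at its lowest located minimum. With the dispersion term left out, the calculation has a reaction energy of -33.1 kcal/mol at B3LYP/def2-SVP//B3LYP-D3(BJ)/def2-SVP in the gas phase, in electronic energy, between the reactant and the product, each at its lowest located minimum. Next stands a reaction energy of -35.1 kcal/mol at M06-2X/6-311+G(d,p)//B3LYP-D3(BJ)/def2-SVP in the gas phase, in electronic energy, between the reactant and the product, each at its lowest located minimum. The exchanged basis set brings a reaction energy of -33.9 kcal/mol at M06-2X/def2-TZVP//B3LYP-D3(BJ)/def2-SVP in the gas phase, in electronic energy, between the reactant and the product, each at its lowest located minimum. Then comes a reaction energy of -33.8 kcal/mol at PBE0-D3(BJ)/def2-SVP//B3LYP-D3(BJ)/def2-SVP in the gas phase, in electronic energy, between the reactant and the product, each at its lowest located minimum. The last of the levels has a reaction energy of -33.3 kcal/mol at ωB97M-V/def2-TZVP//B3LYP-D3(BJ)/def2-SVP in the gas phase, in electronic energy, between the reactant and the product, each at its lowest located minimum.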